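`Cl[C:1]1=[CH:5][CH:8]=[CH:9]C1.FC(F)C[CH:4]=[O:7]`

I start with what is drawn. Chlorine sits on C1, one end of a diene held in a five-membered ring. The other end of the diene is C9, and a methylene group links C9 back to C1. The aldehyde carbon C4 carries a methylene group, and that methylene carries the difluoromethyl group. O7 is the carbonyl oxygen.

I write the step out: `Cl[C:1]1=[CH:5][CH:8]=[CH:9]C1.FC(F)C[CH:4]=[O:7]>>FC(F)C[C@@H:4]1[C@H:9]2C[C@:1](Cl)([CH:5]=[CH:8]2)[O:7]1`.

The step drawn here, read from left to right, is a hetero-Diels-Alder reaction of a diene with a heterodienophile.

Now the bonds. C9-C4 forms. C1-O7 forms. C4-O7 drops to a single bond. C5-C1 drops to a single bond. C9-C8 drops to a single bond. C8-C5 rises to a double bond. At the transition state the reacting atoms form a ring of six atoms, and the shape is endo.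

How high should this be? The forecaster reasoned that the difluoromethyl group would pull electron density out of the carbonyl and make C4 a better acceptor. It reasoned that oxygen lone pairs should delocalize into the carbon-chlorine antibonding orbital of the product. Against this the forecaster argued that a carbonyl cycloaddition should carry an inherent cost. It reasoned that a strong carbon-oxygen double bond would be given up for a single bond of modest strength. The forecaster concluded that the reaction should run downhill by less than a hydrocarbon cycloaddition would.

Time to commit to numbers. Unless something else is named, barriers are counted from the separated molecules and given in electronic energy, in the gas phase, at ωB97M-V/def2-TZVP//B3LYP-D3(BJ)/def2-SVP. The calculation arrives at a barrier that comes to 18.9 kcal/mol above the separated molecules, in electronic energy at ωB97M-V/def2-TZVP//B3LYP-D3(BJ)/def2-SVP in the gas phase.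

The blind forecast of 23.0 kcal/mol for the barrier in electronic energy above the separated molecules at ωB97M-V/def2-TZVP//B3LYP-D3(BJ)/def2-SVP in the gas phase turned out 4.1 kcal/mol too high.

Where do I count from? The separated molecules are one zero. The complex of the two partners is another. From that complex I get a barrier that comes to 23.6 kcal/mol above the complex of the two partners, in electronic energy at ωB97M-V/def2-TZVP//B3LYP-D3(BJ)/def2-SVP in the gas phase. Counted from the complex of the two partners the barrier in electronic energy at B3LYP-D3(BJ)/def2-SVP in the gas phase is 7.2 kcal/mol higher than counted from the separated molecules. One caution: in a basis of this size each partner borrows the other's basis functions once the two are close, which lowers the complex and the transition state by a few kcal/mol against the separated molecules (basis-set superposition).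

Next I hold the geometries and change the level. Keeping the structures of the saddle point and of the minima on both sides as B3LYP-D3(BJ)/def2-SVP gave them, the barrier in electronic energy above the separated molecules in the gas phase is 14.3 kcal/mol at B3LYP-D3(BJ)/def2-SVP, 19.1 kcal/mol at B3LYP-D3(BJ)/def2-TZVP, 16.2 kcal/mol at M06-2X/6-31G(d), 20.2 kcal/mol at M06-2X/def2-TZVP and 18.9 kcal/mol at ωB97M-V/def2-TZVP.

I take the shifts one at a time. First, with B3LYP-D3(BJ)/def2-SVP as the reference, B3LYP-D3(BJ)/def2-TZVP//B3LYP-D3(BJ)/def2-SVP gives a barrier, counted from the separated molecules, that is 4.8 kcal/mol higher, in electronic energy in the gas phase. Next, with B3LYP-D3(BJ)/def2-SVP as the reference, M06-2X/6-31G(d)//B3LYP-D3(BJ)/def2-SVP gives a barrier, counted from the separated molecules, that is 1.9 kcal/mol higher, in electronic energy in the gas phase. Then, with B3LYP-D3(BJ)/def2-SVP as the reference, M06-2X/def2-TZVP//B3LYP-D3(BJ)/def2-SVP gives a barrier, counted from the separated molecules, that is 5.9 kcal/mol higher, in electronic energy in the gas phase.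

Solvent comes last. For acetonitrile I have two models. At B3LYP-D3(BJ)/def2-SVP, in electronic energy, a conductor-like polarizable continuum model of acetonitrile in place of the gas phase raises the barrier, counted from the separated molecules, by 1.8 kcal/mol. Turning to the second model, at B3LYP-D3(BJ)/def2-SVP, in electronic energy, the SMD (solvation model based on density) continuum model of acetonitrile in place of the gas phase raises the barrier, counted from the separated molecules, by 2.6 kcal/mol. I have one entry for toluene: at B3LYP-D3(BJ)/def2-SVP, in electronic energy, the SMD (solvation model based on density) continuum model of toluene in place of the gas phase raises the barrier, counted from the separated molecules, by 1.8 kcal/mol.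

Now I follow the step to its end. The path shows a reaction energy of -8.1 kcal/mol between the minima at the two ends of the path, in electronic energy at ωB97M-V/def2-TZVP//B3LYP-D3(BJ)/def2-SVP in the gas phase. It also shows a reaction energy of -3.1 kcal/mol between the minima at the two ends of the path, in electronic energy at B3LYP-D3(BJ)/def2-SVP in the gas phase. The two sides have a reaction energy of -14.8 kcal/mol between the separate, relaxed molecules of the two sides, in electronic energy at ωB97M-V/def2-TZVP//B3LYP-D3(BJ)/def2-SVP in the gas phase.

The blind forecast of -17.0 kcal/mol for the reaction energy in electronic energy between the separate, relaxed molecules of the two sides at ωB97M-V/def2-TZVP//B3LYP-D3(BJ)/def2-SVP in the gas phase turned out 2.2 kcal/mol too low.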